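`C[C:9](=[O:3])[C@H:8](c1ccncc1)[SiH3:6]>>C/[C:9]([O:3][SiH3:6])=[CH:8]/c1ccncc1`

`C[C:9](=[O:3])[C@@H:8](c1ccoc1)[SiH3:6]>>C/[C:9]([O:3][SiH3:6])=[CH:8]/c1ccoc1`

The two reactions shown share their class: either one, taken from left to right as drawn, is a 1,3-shift of a silyl group from carbon to oxygen.

One change separates the two structures: the group on C8 is 4-pyridyl in the 4-pyridyl member and 3-furyl in the 3-furyl member. Left-hand side, both members: a ketone. C9 bears a methyl group and a double bond to O3, and its neighbour C8 bears one hydrogen, the silyl group through Si6, and the ring. Right-hand side, both members: the silyl group is bonded to O3, and C8 and C9 are joined by a double bond. Bond changes, same for both: Si6-O3 forms and Si6-C8 breaks; C8-C9 rises to a double bond and C9-O3 drops to a single bond. Keep in mind where the changed group is: bonded directly to C8 on both sides, so it stands on an atom whose bonds change, and next to C9. The 4-pyridyl ring has six ring atoms, with its nitrogen across the ring from the attachment point. The 3-furyl ring has five ring atoms, with its oxygen two bonds from the attachment point.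

Reactants and products keep their gas-phase structures, and the solvent model is applied to these in a single-point calculation; lower means more negative or less positive, and a lower member is named only where the two differ by more than 1.0 kcal/mol; neither the kind of energy nor the level changes: each number is an electronic reaction energy at B3LYP-D3(BJ)/def2-SVP; right-hand side less left-hand side, taken between the reactant and the product, each at its lowest located minimum: that is either member's reaction energy.

In the gas phase the reaction energy of the 4-pyridyl member is -9.1 kcal/mol and that of the 3-furyl member -10.1 kcal/mol: a difference of 1.0 kcal/mol, too close to call.

In a conductor-like polarizable continuum model of toluene the 4-pyridyl member shows a reaction energy of -8.1 kcal/mol, the 3-furyl member one of -9.2 kcal/mol: the 3-furyl member is lower in reaction energy by 1.1 kcal/mol.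

The 3-furyl member's reaction energy less the 4-pyridyl member's equals the energy of an exchange on paper, in which the 3-furyl member's reaction runs forwards and the 4-pyridyl member's backwards.

The shifts from the gas phase to the conductor-like model of toluene are +1.0 kcal/mol (the 4-pyridyl member) and +0.9 kcal/mol (the 3-furyl member): the difference goes from -1.0 kcal/mol to -1.1 kcal/mol, a change of 0.1 kcal/mol.

For this class the count runs over 196 pairs, which draw on 185 reactions: signs aside, the median is 1.0 kcal/mol for a reaction energy's shift and 0.2 kcal/mol for a difference's change, and 0.4 kcal/mol bounds the change in eight pairs out of ten; a lower member can be named in the gas phase in 145 pairs: in the conductor-like model of toluene the same member is lower in 143, the other in none, and the call is too close in 2; this pair is one of the pairs counted for the class.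

For one more pair from the class, the difference in the conductor-like model of toluene can be put equal to the one in the gas phase, a rule that is off by 0.4 kcal/mol or less eight times out of ten; the lower member stays the lower in 143 of 145 pairs that can be ranked; for a single reaction energy the median shift is 1.0 kcal/mol: at least twice a difference's 0.2 kcal/mol; what is measured is the change of medium, not the error of the continuum model.

Carried over unchanged, this pair's difference would be off by 0.1 kcal/mol, within the 0.4 kcal/mol allowed; no ranking can be given in the gas phase; in the conductor-like model of toluene the 3-furyl member is the lower.

How often such an estimate holds was counted on some computed cases of the class; for further cases it may hold less often.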